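The forecaster had the drawn structures, the list of bonds that change, the level of theory and the medium in front of it, and it saw no number: no energy, no length, no bond order. The step as drawn is `C[C:6](C)=[NH:9].[H]/N=C(/C)[N:1]([NH2:3])[CH3:8]>>[H]/N=C(C)\[N:1]=[N:3]/[H].C[C:6](C)([NH2:9])[CH3:8]`. Partner A is `[H]/N=C(/C)[N:1]([CH3:8])[NH2:3]`, which bears N1, N3, H3 and C8, and partner B is `C[C:6](C)=[NH:9]`, which bears C6 and N9.

In partner A, N1 carries three groups: the methyl carbon C8, N3, and a carbon that bears a methyl group and a doubly bonded nitrogen. N3 carries H3 and one further hydrogen. In partner B, C6 carries two methyl groups and is doubly bonded to N9, which bears one hydrogen. Read across the arrow, C8 moves from N1 to C6 and H3 moves from N3 to N9. Two bonds form, C6-C8 and N9-H3, and two break, C8-N1 and H3-N3. N1-N3 rises to a double bond and C6-N9 drops to a single bond. On the product side, C6 bears three methyl groups and an amino group. The atoms C6, C8, N1, N3, H3 and N9 make up the ring of six reacting atoms at the transition state. The drawings leave two matters open: how high the step stands, and where C8 sits at the saddle point.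

The forecaster reasoned that a methyl group was a poor migrating group. Hydrogen would bridge easily in such a transfer, while a saturated carbon would have to pass through a flattened, nearly planar geometry. That carbon should be partly bonded to N1 and to C6 at once, and both partial bonds should be long and weak. The forecaster argued that coupling the methyl shift to the hydrogen shift would do nothing to ease this. The two methyl groups on C6 would also stand in the way of C8, in the forecaster's view. The forecaster thought that the group on N1 would weaken the breaking carbon-nitrogen bond only slightly. The forecaster concluded that the barrier would lie out of thermal reach. C8 should sit roughly midway between N1 and C6, with the forming and the breaking bond close to each other in length. The forecaster judged that this near-symmetric arrangement would make the transition state central.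

In the calculation, the path runs in one stage, and the saddle point has a single imaginary frequency of 435i cm-1. Of the stretching of the four forming and breaking bonds in the imaginary mode, H3-N3 makes up 50%.

The geometry comes next. The link from the methyl carbon to C6 appears as C6-C8 measuring 1.54 Å at the product end of the path and as C6-C8 measuring 2.61 Å at the transition state. The forecast of 2.15 Å for C6-C8 is 0.46 Å shorter than the calculated value. The link from the same carbon to N1 appears as C8-N1 measuring 1.45 Å at the reactant end of the path and as C8-N1 measuring 2.39 Å at the transition state. The forecast of 2.10 Å for C8-N1 is 0.29 Å shorter than the calculated value. The transferring hydrogen stands between H3-N3 measuring 1.55 Å and N9-H3 measuring 1.10 Å.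

Energies are the next question. Unless something else is named, an energy here is an electronic energy at ωB97M-V/def2-TZVP on geometries from B3LYP-D3(BJ)/def2-SVP in the gas phase, and a barrier is counted from the complex of the two partners. The cost can be divided between the two partners. The electronic distortion energy of partner B at B3LYP-D3(BJ)/def2-SVP in the gas phase, 7.4 kcal/mol, is smaller than that of partner A, 135.5 kcal/mol. The 135.5 kcal/mol of electronic energy to distort partner A, the 7.4 kcal/mol of electronic energy to distort partner B and the electronic interaction energy of -70.0 kcal/mol between them add up to the barrier of 72.9 kcal/mol in electronic energy above the separated molecules at B3LYP-D3(BJ)/def2-SVP in the gas phase. For the step itself, the calculation arrives at a 94.0 kcal/mol barrier in electronic energy above the complex of the two partners at ωB97M-V/def2-TZVP//B3LYP-D3(BJ)/def2-SVP in the gas phase. The blind forecast of 62.0 kcal/mol for the barrier in electronic energy above the complex of the two partners at ωB97M-V/def2-TZVP//B3LYP-D3(BJ)/def2-SVP in the gas phase lies 32.0 kcal/mol under the calculated value. For the overall change, the computed figure is a reaction energy in electronic energy between the minima at the two ends of the path at ωB97M-V/def2-TZVP//B3LYP-D3(BJ)/def2-SVP in the gas phase that comes to 13.8 kcal/mol.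

What remains is the electronic state of the saddle point. Bond orders are Wiberg bond orders in the IAO basis and charges are IAO charges, at B3LYP-D3(BJ)/def2-SVP. Between the partners, partner A has taken up 0.24 e of charge at the transition state, and partner B has given up 0.24 e of charge at the transition state. The two links at the methyl carbon show a bond order of 0.23 for C6-C8 at the transition state and a bond order of 0.33 for C8-N1. The links at the hydrogen show a bond order of 0.23 for H3-N3 and a bond order of 0.67 for N9-H3. The two bonds of the framework show a bond order of 1.58 for N1-N3 and a bond order of 1.52 for C6-N9. Expressed as progress, C6-C8 has made 24% of its change in bond order, and C8-N1 has made 67% of its change in bond order. For the hydrogen, H3-N3 has made 75% of its change in bond order, and N9-H3 has made 72% of its change in bond order. At the transition state, C6-C8 is less advanced than C8-N1, and H3-N3 is further along than C6-C8 at the transition state. At the transition state, H3-N3 and N9-H3 are about equally far along. On average the four forming and breaking bonds stand at 60% of their change in bond order at the transition state. The blind forecast that the transition state would be central holds: this is a central transition state.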